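The question is which bonds the step between chloroethyne and chlorodimethylborane makes and breaks, and what its reaction energy comes to. On the left, chloroethyne, `Cl[C:7]#[CH:1]`, has a chlorine on C7 and a hydrogen on C1, and chlorodimethylborane, `C[B:5](C)[Cl:3]`, has two methyl groups and Cl3 on B5; on the right stands one molecule, the alkenylborane `C[B:5](C)/[C:7](Cl)=[CH:1]\[Cl:3]`. As drawn, from left to right, this step is a haloboration of an alkyne, boron and the halogen adding to one side over four centres. The two new bonds on the product side are C7-B5 and C1-Cl3, and the bond that is gone is B5-Cl3. C7-C1, drawn triple in the alkyne, is drawn double in the product. In the product, the chlorine on C7 shares that carbon with boron, and the hydrogen on C1 shares its carbon with Cl3. B5 and Cl3 are drawn cis across the double bond. For both reaction energies the reactant side's energy is taken off the product side's: a difference between the separate, relaxed molecules of the two sides; throughout this class two molecules become one; everything here is at B3LYP-D3(BJ)/def2-SVP in the gas phase, the geometries and harmonic frequencies too. In electronic energy the reaction energy is -22.0 kcal/mol, with zero-point energy -19.4 kcal/mol: this step's correction comes to +2.6 kcal/mol. Zero-point energy is what vibrations hold even at absolute zero; two molecules end as one, so free motion has turned into further vibrations, and the product side holds more zero-point energy. Over all 22,029 computed steps in which two molecules become one, whatever their class, none larger than 28 non-hydrogen atoms, the correction has a median of +4.5 kcal/mol, and four in five lie between +3.4 kcal/mol and +5.6 kcal/mol; so a step of no known class is estimated by its electronic reaction energy plus 4.5 kcal/mol, with 1.1 kcal/mol as the margin. That margin comes from the classes counted, most of them cycloadditions, and holds less often outside them. The 62 steps counted for this class have their median correction at +2.7 kcal/mol, and four in five of the corrections lie between +2.4 kcal/mol and +3.1 kcal/mol; the step told here stands inside that range. The reaction energy with zero-point energy of a further step of this class is estimated by its electronic reaction energy plus 2.7 kcal/mol, the margin being 0.4 kcal/mol, as far as that range reaches from the median; both margins are on the correction between the two kinds of energy, neither on the level's own error. This step by the coarser rule: -17.5 kcal/mol, against -19.4 kcal/mol from the calculation, a gap of 1.9 kcal/mol, outside that rule's margin of 1.1 kcal/mol. The class's rule yields -22.0 kcal/mol plus 2.7 kcal/mol, that is -19.3 kcal/mol, and leaves 0.1 kcal/mol to the computed -19.4 kcal/mol: inside the class's margin of 0.4 kcal/mol; the nearer estimate is the class's.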